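`C[C:5]#[N+:2][CH2-:4].C/[N:3]=[CH:9]/CC(F)F`

Study notes, for when I come back to this one. Two bonds have to be made, C5-C9 and C4-N3. As drawn, no bond breaks outright, C5-N2 drops from a triple to a double bond, and C9-N3 drops to a single bond. The whole reaction as drawn: `C[C:5]#[N+:2][CH2-:4].C/[N:3]=[CH:9]/CC(F)F>>C[C:5]1=[N:2][CH2:4][N:3](C)[C@@H:9]1CC(F)F`

The step drawn here, read from left to right, is a 1,3-dipolar cycloaddition of a nitrile ylide to an imine.

Reading the partners atom by atom. On the left stands `[CH2-:4][N+:2]#[C:5]C`. C4 is a methylene end with the formal negative charge, N2 carries the formal positive charge and stands between C4 and C5, and C5 bears a methyl group. The other partner is `C/[N:3]=[CH:9]/CC(F)F`. C9 is the imine carbon, with one hydrogen and a two-carbon chain that ends in two fluorines, and N3 bears a methyl group. The pairing is read off the labels: C5 meets C9, and C4 meets N3. N2 takes on no new bond and ends up in the ring between C4 and C5. The product `C[C:5]1=[N:2][CH2:4][N:3](C)[C@@H:9]1CC(F)F` holds a five-membered ring with two nitrogens in it. The two methyl groups and the fluorinated chain stay outside that ring, and the drawing marks one stereocentre, at C9.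

Now for energies and bond orders. From here on, what follows is electronic energy at B3LYP-D3(BJ)/def2-SVP in the gas phase wherever nothing else is named, with each barrier counted from the complex of the two partners. Also, by bond order is meant the Wiberg bond order in the IAO basis.

The bonds to look at are C5-C9 and C4-N3. In the calculation, at 2% of the stretch of the path in which the bonds change the electronic energy at B3LYP-D3(BJ)/def2-SVP in the gas phase is 3.1 kcal/mol above the complex of the two partners, with C5-C9 at 2.66 Å (bond order 0.08), C4-N3 at 2.94 Å (0.04).

Where along that stretch does the transition state lie? The transition state comes at 44% of the stretch of the path in which the bonds change.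

How high is that point? The climb comes out as a 7.9 kcal/mol barrier in electronic energy above the complex of the two partners at B3LYP-D3(BJ)/def2-SVP in the gas phase. Beside it stands a 9.6 kcal/mol barrier in electronic energy above the complex of the two partners at ωB97M-V/def2-TZVP//B3LYP-D3(BJ)/def2-SVP in the gas phase.

How far have the forming bonds come at the transition state? The two forming bonds have made 27% of their change in bond order at the transition state, on average: by that measure (under 40% early, over 60% late) it is early; where it lies on the way, in per cent of the stretch, is another measure.

The path runs in one stage.

Back at C5-C9 and C4-N3, at 50% of the stretch of the path in which the bonds change the electronic energy at B3LYP-D3(BJ)/def2-SVP in the gas phase is 7.4 kcal/mol above the complex of the two partners, with C5-C9 at 2.16 Å (bond order 0.40), C4-N3 at 2.36 Å (0.29). At 50% of that stretch the path is not yet at its end: the energy there lies 64.5 kcal/mol above the minimum at the product end of the path. The calculation gives a -57.1 kcal/mol reaction energy in electronic energy between the minima at the two ends of the path at B3LYP-D3(BJ)/def2-SVP in the gas phase.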